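What barrier does this step have at each of two levels of theory, and what do I allow for on a next step of its class?

Let us begin with the drawing, where the groups at the reacting atoms can be read off: `C/[N+:3]([CH2-:1])=[CH:2]\C#N.CS[C:4]#[CH:5]>>CS[C:4]1=[CH:5][C@H:2](C#N)[N:3](C)[CH2:1]1`. As drawn, from left to right, this step is a 1,3-dipolar cycloaddition of an azomethine ylide to an alkyne.

The ylide is `[CH2-:1]/[N+:3](C)=[CH:2]/C#N`. Its three reacting atoms run C1, N3, C2. C1 is a methylene end with two hydrogens and a formal negative charge. N3 carries the formal positive charge and a methyl group, and it is double-bonded to C2. C2 bears one hydrogen and the cyano group. The alkyne is `[CH:5]#[C:4]SC`, with a triple bond between C4 and C5. C4 bears a sulfur atom, and that sulfur bears a methyl group. C5 bears one hydrogen and is the terminal carbon.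

Each end of the ylide meets one alkyne carbon. C2, the carbon with the cyano group, joins C5, the carbon with the hydrogen: C2-C5 forms. C1, the methylene end, joins C4, the carbon with the sulfur: C1-C4 forms. In the same step, C5-C4 drops from a triple to a double bond, and C2-N3 drops from a double to a single bond.

The product is `CS[C:4]1=[CH:5][C@H:2](C#N)[N:3](C)[CH2:1]1`, and what is new in it is a five-membered ring of four carbons and one nitrogen. N3 carries no formal charge and keeps its methyl group. C2 is now a stereocentre with its hydrogen and cyano group. C4 and C5 hold the ring double bond, with the sulfur group on C4 and the hydrogen on C5.

Counted from the complex of the two partners: electronic energies, gas phase, geometries from B3LYP-D3(BJ)/def2-SVP throughout. The two molecules first bind to a complex that lies 6.3 kcal/mol below them at M06-2X/def2-TZVP; the saddle point lies above that complex and 0.4 kcal/mol below the separated molecules: hence the barriers here count from the complex. At M06-2X/def2-TZVP this step's barrier is 5.9 kcal/mol, at ωB97M-V/def2-TZVP 5.0 kcal/mol: a move by -0.9 kcal/mol. Over 137 steps of the class, computed alike, that change has a median of -0.5 kcal/mol; its middle eight tenths run from -0.9 kcal/mol to -0.2 kcal/mol: this step lies at the lower edge of that span. In eight of ten or more of these steps the class's median, added to the barrier at M06-2X/def2-TZVP, gave the barrier at ωB97M-V/def2-TZVP to within 0.4 kcal/mol: on a next step of the class computed alike allow for that much. On this step itself 5.9 kcal/mol with the median added gives 5.4 kcal/mol, 0.4 kcal/mol from the 5.0 kcal/mol at ωB97M-V/def2-TZVP: within that allowance; without the median added the miss is 0.9 kcal/mol; this step is one of the 137 steps counted.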